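Let us put the ring on the board, `C[C:8]1(C)[S:7][CH:6]=[CH:9][CH:3]=[C:5]1c1ccccc1`, and read off what sits where. C8 is the saturated ring carbon: it carries two methyl groups and is bonded to S7. Its other ring neighbour, C5, carries the phenyl group. On the far side of S7 stands C6, and C6, C9 and C3 each carry one hydrogen. Double bonds join C6 to C9 and C3 to C5. The drawn ring has six atoms, one of them sulfur.

We write the whole step as `C[C:8]1(C)[S:7][CH:6]=[CH:9][CH:3]=[C:5]1c1ccccc1>>C[C:8](C)=[C:5](c1ccccc1)/[CH:3]=[CH:9]\[CH:6]=[S:7]`.

The step drawn here, read from left to right, is a six-electron ring opening of a 2H-thiopyran, in which the bond from sulfur to the saturated ring carbon breaks, to an open-chain thiocarbonyl compound with a cis middle double bond.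

S7-C8 breaks. C8-C5 rises to a double bond, C3-C9 rises to a double bond and S7-C6 rises to a double bond. C5-C3 and C9-C6 drop to single bonds. The phenyl group stays on C5, and the two methyl groups stay on C8.

What would one foresee from the drawing alone? The forecaster reasoned that the new thiocarbonyl group should be a weak function and that the open chain should lie above the ring in energy. It reasoned that the weak carbon-sulfur single bond should hold the barrier down, while a supposed loss of cyclic conjugation and the thiocarbonyl destination should push it up; it was mistaken about that loss, since the saturated C8 leaves the ring no cyclic conjugation to lose. The forecaster concluded that an uphill step should have a late transition state resembling the open chain. The forecaster pictured one concerted event with no intermediate, so the path should run in one stage.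

Now we walk along the path from the ring end, and we need our conventions on the board. Barriers are counted from the minimum at the reactant end of the path; unless something else is named they are given in electronic energy, in the gas phase, at B3LYP-D3(BJ)/def2-SVP. By bond order is meant the Wiberg bond order in the IAO basis.

Where along the stretch does the transition state lie? The transition state lies at 64% of the stretch of the path in which the bonds change. We keep our eyes on S7-C8 at that point. 64% into the stretch of the path in which the bonds change, the electronic energy at B3LYP-D3(BJ)/def2-SVP in the gas phase stands at 22.6 kcal/mol above the minimum at the reactant end of the path; S7-C8 is 2.65 Å long (bond order 0.28).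

How high is the summit? The calculation gives a barrier of 30.7 kcal/mol in electronic energy above the minimum at the reactant end of the path at ωB97M-V/def2-TZVP//B3LYP-D3(BJ)/def2-SVP in the gas phase. Beside it we write a barrier of 22.6 kcal/mol in electronic energy above the minimum at the reactant end of the path at B3LYP-D3(BJ)/def2-SVP in the gas phase. The blind forecast of 31.0 kcal/mol for the barrier in electronic energy above the minimum at the reactant end of the path at B3LYP-D3(BJ)/def2-SVP in the gas phase was 8.4 kcal/mol too high.

Turning to the position of the saddle, the blind forecast that the transition state would be late holds: judged by how far the bond change has come at the transition state, 73% (under 40% early, over 60% late), the transition state is late; the per cent of the stretch says where it lies on the way, which is another measure. For the course of the bonds along the path, the blind forecast that the path would run in one stage holds: along the path the bonds change in one stage.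

We go on past the summit and read S7-C8 once more. 99% into the stretch of the path in which the bonds change, the electronic energy at B3LYP-D3(BJ)/def2-SVP in the gas phase stands at 20.9 kcal/mol above the minimum at the reactant end of the path; S7-C8 is 2.99 Å long (bond order 0.08). At 99% of that stretch the path is not yet at its end: the energy there lies 2.3 kcal/mol above the minimum at the product end of the path. Then comes a reaction energy in electronic energy between the minima at the two ends of the path at B3LYP-D3(BJ)/def2-SVP in the gas phase that comes to 18.6 kcal/mol.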